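Let us begin with what the forecaster could see. It could see the drawn structures, the list of bonds that change, the level and the medium, and it could see none of the calculation's numbers. We put the same step on the board: `C=[C:2](OC(N)=O)[C:5](=O)[CH3:3]>>O=[C:5]=[CH2:3].C=[CH:2]OC(N)=O`.

Read the left side with us. C2 carries a terminal methylene by a double bond, the carbamate oxygen, and C5. C5 is the carbonyl carbon, and it also carries C3, the methyl carbon, which holds H3. On the right stand two molecules, the ketene `[CH2:3]=[C:5]=O` and `C=[CH:2]OC(N)=O`. Following the labels, C2-H3 forms, C3-H3 breaks, C2-C5 breaks, and C3-C5 rises to a double bond. Two bonds break and one forms. The reacting atoms make a ring of four atoms at the transition state.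

The forecaster reasoned that so compact a shift would bring H3 close to both carbons at sharp angles. It judged the breaking C2-C5 to be a strong single bond between two trigonal carbons. It concluded that these two features would give a barrier in the range of thermal fragmentations of ketones to ketene. It expected the carbamate oxygen and the carbonyl oxygen to lower that barrier somewhat relative to a bare alkyl ketone. The forecaster expected C2-C5 to be stretched beyond a single bond at the saddle point and to be still unsevered there. It expected the forming C2-H3 to be noticeably longer than a normal bond. The forecaster reasoned that the four-centre arrangement would keep C2-H3 and C3-H3 both partial and roughly balanced, and that the transition state would be central overall.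

Now we turn to the calculation. The optimised saddle point has a single imaginary frequency of 1473i cm-1. What moves in that mode? Of the stretching of the three forming and breaking bonds in the imaginary mode, C2-H3 makes up 62%. Of the stretching of the three forming and breaking bonds in the imaginary mode, C3-H3 makes up 37%. Of the stretching of the three forming and breaking bonds in the imaginary mode, C2-C5 makes up 1%.

Before we write any height on the board, we fix our convention. Unless something else is named, an energy here is an electronic energy at ωB97M-V/def2-TZVP on geometries from B3LYP-D3(BJ)/def2-SVP in the gas phase, and a barrier is counted from the minimum at the reactant end of the path. Across the whole step we have a reaction energy of 24.6 kcal/mol in electronic energy between the minima at the two ends of the path at ωB97M-V/def2-TZVP//B3LYP-D3(BJ)/def2-SVP in the gas phase. For the climb itself the calculation gives an 85.4 kcal/mol barrier in electronic energy above the minimum at the reactant end of the path at ωB97M-V/def2-TZVP//B3LYP-D3(BJ)/def2-SVP in the gas phase. The blind forecast of 74.0 kcal/mol for the barrier in electronic energy above the minimum at the reactant end of the path at ωB97M-V/def2-TZVP//B3LYP-D3(BJ)/def2-SVP in the gas phase was 11.4 kcal/mol too low.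

We go back to the geometry and take the bonds one at a time. We start with C2-H3 measuring 1.09 Å at the product end of the path, and walk back along the path to C2-H3 measuring 1.37 Å at the transition state. The forecast of 1.45 Å for C2-H3 was 0.08 Å too long, which counts as a hit.

Then we take the carbon-carbon bond that breaks, from C2-C5 measuring 1.51 Å at the reactant end of the path to C2-C5 measuring 1.72 Å at the transition state. The forecast of 2.15 Å for C2-C5 was 0.43 Å too long.

The old bond to H3 completes the set, from C3-H3 measuring 1.10 Å at the reactant end of the path to C3-H3 measuring 1.68 Å at the transition state.

Now for a second measure on the same bonds. The charges are IAO charges and the bond orders are of Wiberg's kind, in the IAO basis, at B3LYP-D3(BJ)/def2-SVP. At the saddle point we write down a bond order of 0.39 for C2-H3 at the transition state, a bond order of 0.24 for C3-H3 and a bond order of 0.63 for C2-C5. Beside them stands a bond order of 1.36 for C3-C5. The charges on the travelling hydrogen and on the carbon that receives it go on the board as pairs. H3 carries a charge of 0.16 e on H3 at the reactant end of the path and a charge of 0.27 e on H3 at the transition state. On C2 we find a charge of 0.16 e on C2 at the reactant end of the path and a charge of 0.08 e on C2 at the transition state.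

How far has each bond come? C2-H3 stands at 43% of its change in bond order, and C3-H3 stands at 75% of its change in bond order. C2-C5 stands at 37% of its change in bond order. C3-H3 is further along than C2-H3 at the transition state, and at the transition state, C2-C5 is less advanced than C3-H3. The two bonds to H3 are less evenly balanced than the forecaster expected. Along the path the bonds change in one stage. On average the three forming and breaking bonds stand at 51% of their change in bond order at the transition state. The blind forecast that the transition state would be central holds: this is a central transition state.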